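Take the bonds that have to be made and broken in `C[C:3](=[CH2:1])[CH-:5][N+:7]#[C:2]CC#N>>C[C:3]1=[CH:5][N:7]=[C:2](CC#N)[CH2:1]1`: C2-C1 forms, and no bond is drawn as breaking. The step drawn here, read from left to right, is a 1,5-electrocyclisation of a C-vinyl nitrile ylide.

Now read the drawing around that new bond. C5-C3 rises to a double bond, C3-C1 drops to a single bond, and C2-N7 drops from a triple to a double bond. C5-N7 is drawn single on both sides. In the reactant you see a formal negative charge on C5 and a formal positive charge on N7; the product shows neither. C3 carries a methyl group, and C2 carries a methylene group bearing the cyano group. The product is a ring of five atoms.

What do you want to ask? How far apart are the two closing carbons at the transition state, how much has each bond changed there, and does the charge on those carbons change? Start with the distance. The optimised saddle point shows C2-C1 measuring 2.43 Å at the transition state, set against C2-C1 measuring 1.51 Å at the product end of the path.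

Now a convention: the charges are IAO charges and the bond orders are of Wiberg's kind, in the IAO basis, at B3LYP-D3(BJ)/def2-SVP. How far has the new bond come? In the calculation you find a bond order of 0.30 for C2-C1 at the transition state. C2-C1 stands at 25% of its change in bond order. What about the bonds along the chain? There you have a bond order of 1.29 for C5-C3, a bond order of 1.56 for C3-C1 and a bond order of 1.43 for C5-N7.

And the closing carbons? You start from C2 with a charge of -0.06 e at the reactant end of the path and arrive at C2 with a charge of 0.02 e at the transition state. The other end goes with C1 with a charge of -0.31 e at the reactant end of the path and C1 with a charge of -0.32 e at the transition state.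

Where does the transition state lie between reactant and product? The saddle point is early. And how do the bonds move along the path? Along the path the bonds change in one stage.

Now the energies: energies are given in free energy (low modes after Grimme, 1 atm) at ωB97M-V/def2-TZVP//B3LYP-D3(BJ)/def2-SVP in the gas phase and a barrier is counted from the minimum at the reactant end of the path, unless something else is named. How high is the climb? The computed step needs a barrier of 11.5 kcal/mol at ωB97M-V/def2-TZVP//B3LYP-D3(BJ)/def2-SVP in the gas phase, in free energy (low modes after Grimme, 1 atm), above the minimum at the reactant end of the path. Where does the step end? It closes with a reaction energy of -48.2 kcal/mol at ωB97M-V/def2-TZVP//B3LYP-D3(BJ)/def2-SVP in the gas phase, in free energy (low modes after Grimme, 1 atm), between the minima at the two ends of the path.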